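`CCS[Si:1]C.C[SiH:3](C)C`

In the first reactant, Si1 carries just two groups: a methyl group and an ethylthio group, the latter attached through its sulfur atom. The second reactant is trimethylsilane, in which Si3 bears three methyl groups and the hydrogen H3. The reaction as drawn is `CCS[Si:1]C.C[SiH:3](C)C>>CCS[Si@H:1](C)[Si:3](C)(C)C`. As drawn, from left to right, this step is an insertion of a silylene into the Si-H bond of a hydrosilane. The silylene in this step bears a hetero atom on its silicon. Three bonds change on the way to the product: Si1-Si3 forms, Si1-H3 forms and Si3-H3 breaks. On the right-hand side Si1 has four neighbours, namely the methyl carbon, the sulfur, the former H3 and Si3, while Si3 keeps its three methyl groups.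

From these structures the forecaster pictured the empty p orbital on Si1 accepting electron density from the Si3-H3 bond. It reasoned that H3 would bridge over to Si1 and that the lone pair on Si1 would then swing in to make the Si1-Si3 bond. The forecaster argued that sulfur lone-pair donation into the empty orbital would stabilise the silylene and would raise the barrier. The three methyl groups on Si3 were expected to help the transfer of H3. The forecaster reasoned that the sulfur stabilisation would be lost at a tetravalent Si1 and that this loss would reduce the driving force. It expected the net gain to be the strength of the new Si1-Si3 bond minus that stabilisation, and it expected a reaction that would still run downhill.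

The first question for the calculation is how high the barrier stands. What follows is electronic energy at ωB97M-V/def2-TZVP on geometries from B3LYP-D3(BJ)/def2-SVP in the gas phase wherever nothing else is named, with each barrier counted from the separated molecules. The calculation finds a 4.5 kcal/mol barrier in electronic energy above the separated molecules at ωB97M-V/def2-TZVP//B3LYP-D3(BJ)/def2-SVP in the gas phase. The blind forecast of 7.0 kcal/mol for the barrier in electronic energy above the separated molecules at ωB97M-V/def2-TZVP//B3LYP-D3(BJ)/def2-SVP in the gas phase was 2.5 kcal/mol too high.

The next question is how far this figure depends on the method. With the saddle point and the minima on both sides kept as optimised at B3LYP-D3(BJ)/def2-SVP, the barrier in electronic energy above the separated molecules in the gas phase comes to 4.6 kcal/mol at B3LYP-D3(BJ)/def2-SVP, 5.9 kcal/mol at B3LYP-D3(BJ)/6-31G(d), 5.2 kcal/mol at M06-2X/6-31G(d), 4.0 kcal/mol at ωB97X-D/def2-SVP and 4.5 kcal/mol at ωB97M-V/def2-TZVP. For the first alternative, set against B3LYP-D3(BJ)/def2-SVP, B3LYP-D3(BJ)/6-31G(d)//B3LYP-D3(BJ)/def2-SVP raises the barrier, counted from the separated molecules, by 1.3 kcal/mol, both in electronic energy in the gas phase. For the second, set against B3LYP-D3(BJ)/def2-SVP, M06-2X/6-31G(d)//B3LYP-D3(BJ)/def2-SVP moves the barrier, counted from the separated molecules, by 0.6 kcal/mol, which counts as about the same, both in electronic energy in the gas phase. For the third, set against B3LYP-D3(BJ)/def2-SVP, ωB97X-D/def2-SVP//B3LYP-D3(BJ)/def2-SVP moves the barrier, counted from the separated molecules, by 0.6 kcal/mol, which counts as about the same, both in electronic energy in the gas phase.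

Solvent comes last. Going from the gas phase to a conductor-like polarizable continuum model of acetonitrile at B3LYP-D3(BJ)/def2-SVP, in electronic energy, moves the barrier, counted from the separated molecules, by 0.4 kcal/mol, which counts as about the same, and going from the gas phase to the SMD (solvation model based on density) continuum model of acetonitrile at B3LYP-D3(BJ)/def2-SVP, in electronic energy, moves the barrier, counted from the separated molecules, by 0.1 kcal/mol, which counts as about the same. Turning to the other solvent, going from the gas phase to a conductor-like polarizable continuum model of toluene at B3LYP-D3(BJ)/def2-SVP, in electronic energy, moves the barrier, counted from the separated molecules, by 0.2 kcal/mol, which counts as about the same, and going from the gas phase to the SMD (solvation model based on density) continuum model of toluene at B3LYP-D3(BJ)/def2-SVP, in electronic energy, moves the barrier, counted from the separated molecules, by 0.4 kcal/mol, which counts as about the same.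

What remains is where the step leads. The step carries a reaction energy of -29.5 kcal/mol in electronic energy between the minima at the two ends of the path at B3LYP-D3(BJ)/def2-SVP in the gas phase. The same step shows a reaction energy of -30.4 kcal/mol in electronic energy between the minima at the two ends of the path at ωB97M-V/def2-TZVP//B3LYP-D3(BJ)/def2-SVP in the gas phase. The calculation also returns a reaction energy of -36.8 kcal/mol in electronic energy between the separate, relaxed molecules of the two sides at ωB97M-V/def2-TZVP//B3LYP-D3(BJ)/def2-SVP in the gas phase. The blind forecast of -45.0 kcal/mol for the reaction energy in electronic energy between the separate, relaxed molecules of the two sides at ωB97M-V/def2-TZVP//B3LYP-D3(BJ)/def2-SVP in the gas phase was 8.2 kcal/mol too low.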